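`[F:7][C:1][F:4].CC(C)(c1c(F)c(F)c(F)c(F)c1F)[C:2]#[CH:5]`

Look at what sits on the carbons that react. One partner is a bare carbon, C1, carrying two fluorines, F7 and F4, and nothing else. The other is a terminal alkyne: C5 carries one hydrogen, and C2 carries a quaternary carbon that holds two methyl groups and a pentafluorophenyl ring. The reaction as drawn is `[F:7][C:1][F:4].CC(C)(c1c(F)c(F)c(F)c(F)c1F)[C:2]#[CH:5]>>CC(C)(c1c(F)c(F)c(F)c(F)c1F)[C:2]1=[CH:5][C@:1]1([F:7])[F:4]`. The step drawn here, read from left to right, is an addition of a singlet carbene to an alkyne (a cyclopropene forms).

C1 is bonded to just two atoms as drawn, and no formal charge is written on it. C2 and C5 are joined by a triple bond, and the two ends of that bond are different: C2 bears the carbon side chain and no hydrogen, while C5 bears a hydrogen and no carbon substituent. The quaternary carbon on C2 has no hydrogen of its own. The pentafluorophenyl ring is a six-membered ring with a fluorine on each of five carbons, and its sixth carbon is joined to the quaternary carbon. None of the side-chain atoms carries a label in the drawn reaction.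

Two new bonds form in this step, C1-C5 and C1-C2, and both start from the same carbon. C5-C2 drops from a triple bond to a double bond. The product has a new three-membered ring made of C1, C2 and C5, with the double bond between C2 and C5. In that ring, C1 bears both fluorines, C5 bears its hydrogen and C2 bears the side chain.

Barriers from the separated molecules, in electronic energy, in the gas phase, on geometries optimised at B3LYP-D3(BJ)/def2-SVP. The barrier of this step: 8.8 kcal/mol at M06-2X/def2-TZVP; 10.2 kcal/mol at ωB97M-V/def2-TZVP; the move, +1.4 kcal/mol. For that change the class's median is +1.6 kcal/mol over 30 steps computed alike; eight of ten lie between +0.9 kcal/mol and +1.8 kcal/mol; this step lies inside that span. In eight of ten or more of these steps the class's median, added to the barrier at M06-2X/def2-TZVP, gave the barrier at ωB97M-V/def2-TZVP to within 0.7 kcal/mol: on a next step of the class computed alike allow for that much. This step's own sum, 10.4 kcal/mol, misses its barrier at ωB97M-V/def2-TZVP by 0.2 kcal/mol: within the allowance; taken as it is, the barrier at M06-2X/def2-TZVP misses that at ωB97M-V/def2-TZVP by 1.4 kcal/mol; this step is itself among the 30 steps counted.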